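Let us put the step on the board: `CC(C)(C)[C@@:9]1(C)[C:3](C)=[CH:4][C:1]1=O>>CC(C)(C)/[C:9](C)=[C:3](/C)[CH:4]=[C:1]=O`. The left-hand structure holds a four-membered ring. C9 carries a tert-butyl group and a methyl group, and it is bonded to C3 and to the carbonyl carbon C1. C3 carries a methyl group of its own and is double-bonded to C4. C4 bears one hydrogen and is bonded to C1.

As drawn, from left to right, this step is an electrocyclic ring opening of a cyclobutenone to a vinylketene.

Now we compare the two sides of the arrow. C1-C9 breaks, and no new sigma bond appears anywhere in the drawing. C4-C3 drops to a single bond. C3-C9 rises to a double bond, and C1-C4 rises to a double bond. The oxygen stays on C1, and C9 and C3 keep their groups. The breaking bond therefore joins the carbon with the tert-butyl group to the carbon with the oxygen.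

That leaves us with several questions on the board. How long is the breaking bond at the saddle point? What are its neighbours in the ring doing by then? Where between the two ends does that point lie? How high is it, and where does the step end?

We take the length of the breaking bond. The optimised structures have C1-C9 measuring 1.58 Å at the reactant end of the path and C1-C9 measuring 2.19 Å at the transition state.

To go beyond lengths, we need one convention: by bond order is meant the Wiberg bond order in the IAO basis, by charge the IAO charge, at B3LYP-D3(BJ)/def2-SVP. How far has the breaking bond gone? The transition state carries a C1-C9 bond order of 0.37 at the transition state, and C1-C9 has covered 62% of the way to its product bond order.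

And what about the bonds next to it? The same structure shows a C1-C4 bond order of 1.40, a C3-C9 bond order of 1.34 and a C4-C3 bond order of 1.33.

Does either end of the breaking bond take up charge on the way? We begin with 0.36 e on C1 at the reactant end of the path and -0.02 e on C9. We then come to 0.38 e on C1 at the transition state and -0.07 e on C9.

Where does all this place the saddle point on the path? In the calculation, the saddle point is late, and the path runs in one stage.

Now we can turn to the energy, with one convention for the rest of the board: read every energy as electronic energy with zero-point energy at ωB97M-V/def2-TZVP on geometries from B3LYP-D3(BJ)/def2-SVP in the gas phase unless the sentence names something else, and every barrier as measured from the minimum at the reactant end of the path. How high is the climb from the ring? The calculation gives a barrier of 33.6 kcal/mol in electronic energy with zero-point energy above the minimum at the reactant end of the path at ωB97M-V/def2-TZVP//B3LYP-D3(BJ)/def2-SVP in the gas phase.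

And where does the step end, once the open chain is reached? The step ends with a reaction energy in electronic energy with zero-point energy between the minima at the two ends of the path at ωB97M-V/def2-TZVP//B3LYP-D3(BJ)/def2-SVP in the gas phase that comes to 10.9 kcal/mol.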